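`CC(C)/[CH:6]=[CH:9]/[O:1][CH2:8]/[CH:5]=[CH:2]\C`

An isopropyl group sits on C6 and a methyl group on C2, the two carbons at the ends of the reacting chain: `CC(C)/[CH:6]=[CH:9]/[O:1][CH2:8]/[CH:5]=[CH:2]\C>>CC(C)[C@@H:6]([C@H:2](C)[CH:5]=[CH2:8])[CH:9]=[O:1]`. As drawn, from left to right, this step is a Claisen-type [3,3]-sigmatropic rearrangement of an allyl vinyl or allyl aryl ether, sulfide or amine. The reactant is an open-chain ether, and O1 links its two arms. On one side O1 is bonded to C9, which shares a double bond with C6. C9 bears one hydrogen, while C6 bears one hydrogen and the isopropyl group. Across that double bond, the isopropyl group and O1 stand trans as drawn. On the other side O1 is bonded to C8, a methylene carbon, and C8 is joined to C5, which shares a double bond with C2. C5 bears one hydrogen, while C2 bears one hydrogen and the methyl group. Across that double bond, the methyl group and C8 stand cis as drawn. The reactant has no stereocentre. In this step C6-C2 forms, joining the two ends of the chain, and O1-C8 breaks, cutting the ether apart. In the same step, C9-O1 rises to a double bond and C8-C5 rises to a double bond, while C6-C9 drops to a single bond and C5-C2 drops to a single bond. At the saddle point the six atoms C6, C9, O1, C8, C5 and C2 form a ring, and its shape is a boat. The product is an open-chain aldehyde, with O1 as the carbonyl oxygen on C9. C6 now bears C9, C2, the isopropyl group and one hydrogen. C2 now bears C6, the methyl group, one hydrogen and a vinyl group made of C5 and C8. Both C6 and C2 are stereocentres, each with its configuration set out in the drawing. Counted from the reactant at its lowest located minimum: electronic energies, gas phase, geometries from B3LYP-D3(BJ)/def2-SVP throughout. This step's barrier reads 37.0 kcal/mol at B3LYP/def2-SVP and 31.7 kcal/mol at B3LYP-D3(BJ)/def2-SVP, a move by -5.3 kcal/mol. For that change the class's median is -3.3 kcal/mol over 2,091 steps computed alike; eight of ten lie between -5.2 kcal/mol and -1.6 kcal/mol; this step lies under the lower end of that span. What to allow for on a next step of this class computed alike: 1.9 kcal/mol around the barrier at B3LYP/def2-SVP with the class's median added, as in eight of ten or more of these steps. For this step the sum is 33.7 kcal/mol and the barrier at B3LYP-D3(BJ)/def2-SVP 31.7 kcal/mol: 2.0 kcal/mol apart, outside the allowance.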